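What could the forecaster see, and what not? Before any calculation there are only the structures: `Fc1ccccc1[C:2]#[N+:3][S-:8].NC(=O)[CH:1]=[CH2:4]>>NC(=O)[C@H:1]1[C:2](c2ccccc2F)=[N:3][S:8][CH2:4]1`. The forecaster saw these structures and the bonds that change, and it saw no energy, no length and no charge. As drawn, from left to right, this step is a 1,3-dipolar cycloaddition of a nitrile sulfide to an alkene. Partner A is `Fc1ccccc1[C:2]#[N+:3][S-:8]`, which bears C2, N3 and S8, and partner B is `[CH2:4]=[CH:1]C(N)=O`, which bears C1 and C4.

What can be read off the drawing? The fluorophenyl ring stands on C2, and N3 links C2 to S8. The amide group stands on C1, and C4 is a methylene end. S8-C4 and C2-C1 are the new bonds, C2-N3 drops to a double bond, and C1-C4 drops to a single bond. The product as drawn carries a five-membered ring with one sulfur and one nitrogen in it.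

What can be reasoned from that alone? The forecaster judged C2 the electrophilic end of partner A. The forecaster judged C4 the electrophilic end of partner B and C1 its more nucleophilic end. How high should the barrier be? The forecaster reasoned that a reactive partner A with a small frontier gap and a conjugated amide on partner B would keep the barrier down. Where on the path should the transition state lie? The forecaster argued that two new sigma bonds should release much energy, and that the transition state would then be early with both bonds still long. And the two distances? The forecaster reasoned that large, soft sulfur would bond to C4 from far out. It expected S8-C4 to be clearly the longer distance even with similar electronic progress. The forecaster thought the neighbouring amide and fluorophenyl groups would hamper C2-C1 somewhat, but it still expected that distance to be an ordinary one.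

Now the calculation, one question at a time. Is there any stop between the partners and the ring? Along the path the bonds change in one stage.

An energy means nothing until its frame is named. Here is the frame: what follows is electronic energy at ωB97M-V/def2-TZVP on geometries from B3LYP-D3(BJ)/def2-SVP in the gas phase wherever nothing else is named, with each barrier counted from the complex of the two partners. How high, then, is the climb? The calculation gives a barrier in electronic energy above the complex of the two partners at ωB97M-V/def2-TZVP//B3LYP-D3(BJ)/def2-SVP in the gas phase that comes to 12.8 kcal/mol. The blind forecast of 11.0 kcal/mol for the barrier in electronic energy above the complex of the two partners at ωB97M-V/def2-TZVP//B3LYP-D3(BJ)/def2-SVP in the gas phase lies 1.8 kcal/mol under the calculated value and counts as a hit.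

What goes into that climb? The bill opens with 17.5 kcal/mol of electronic energy to distort partner A into its transition-state shape at B3LYP-D3(BJ)/def2-SVP in the gas phase. Next comes 6.8 kcal/mol of electronic energy to distort partner B into its transition-state shape at B3LYP-D3(BJ)/def2-SVP in the gas phase. On the other side of the account stands an electronic interaction energy of -23.8 kcal/mol between the two distorted partners at the transition state at B3LYP-D3(BJ)/def2-SVP in the gas phase. And the balance of the whole step? The two ends of the path differ by a -41.9 kcal/mol reaction energy in electronic energy between the minima at the two ends of the path at ωB97M-V/def2-TZVP//B3LYP-D3(BJ)/def2-SVP in the gas phase.

Which lengths does the new ring need to be judged by? The carbon side of the ring offers C2-C1 at 1.54 Å at the product end of the path and C2-C1 at 2.25 Å at the transition state. The forecast of 2.25 Å for C2-C1 is exactly the calculated value and counts as a hit. The sulfur side offers S8-C4 at 1.85 Å at the product end of the path and S8-C4 at 2.57 Å at the transition state. The forecast of 2.45 Å for S8-C4 is 0.12 Å shorter than the calculated value and counts as a hit.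

A length is one measure, and a sceptic wants a second. For that, a definition has to come first: by bond order is meant the Wiberg bond order in the IAO basis, by charge the IAO charge, at B3LYP-D3(BJ)/def2-SVP. Does charge pass between the partners? Partner A has given up 0.08 e of charge at the transition state, and partner B has taken up 0.08 e of charge at the transition state. At the sulfur end the path has S8 with a charge of -0.10 e at the reactant end of the path and S8 with a charge of 0.05 e at the transition state.

How much bonding exists at the saddle point? The two new bonds show C2-C1 with a bond order of 0.27 and S8-C4 with a bond order of 0.34. Inside the partners the calculation has C2-N3 with a bond order of 2.16 and C1-C4 with a bond order of 1.56. How much of the change is done? C2-C1 has covered 28% of the way to its product bond order, and S8-C4 has covered 35% of the way to its product bond order. The balance between the two new bonds appears as a synchronicity of 0.90 at the transition state.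

One question remains: where on the path does this point stand? The two forming bonds have made 31% of their change in bond order on average at the transition state. The blind forecast that the transition state would be early holds: this is an early transition state.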